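`CC(=O)N(C)c1ccc[c:7](-[c:1]2[n:2][o:6][c:5](=O)[o:4]2)c1`

C7 is a carbon of a benzene ring and carries the dioxazolone ring through C1, while the position meta to C7 bears an amide nitrogen with a methyl group and an acetyl group on it: `CC(=O)N(C)c1ccc[c:7](-[c:1]2[n:2][o:6][c:5](=O)[o:4]2)c1>>CC(=O)N(C)c1ccc[c:7]([N:2]=[C:1]=[O:4])c1.O=[C:5]=[O:6]`.

The step drawn here, read from left to right, is a loss of carbon dioxide from a dioxazolone to an isocyanate (the Lossen type).

The reactant `CC(=O)N(C)c1ccc[c:7](-[c:1]2[n:2][o:6][c:5](=O)[o:4]2)c1` has five atoms in its dioxazolone ring, which run C1, N2, O6, C5, O4 and back to C1. C1 has three neighbours, namely C7, N2 and O4, and carries no hydrogen. N2 sits between C1 and O6. C5 is a carbonyl carbon that stands between the two ring oxygens, O6 and O4, with a third oxygen outside the ring. Both ring carbons next to C7 carry hydrogen.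

The product side holds two separate molecules. One is the isocyanate `CC(=O)N(C)c1ccc[c:7]([N:2]=[C:1]=[O:4])c1`, in which C7 carries the chain N2, C1, O4. The other is carbon dioxide, `O=[C:5]=[O:6]`, with C5 as its carbon, and with O6 and the carbonyl oxygen of the reactant as its two oxygens.

One bond is new: C7-N2 forms. Three bonds are gone: C7-C1 breaks, N2-O6 breaks and C5-O4 breaks. C7 has a nitrogen as its partner on the product side, where it had a carbon on the reactant side. C1-O4 rises to a double bond, and O4 ends as the terminal atom of the chain. O6-C5 also rises to a double bond, and O6 ends with C5 as its sole partner.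

One set of geometries, optimised at B3LYP-D3(BJ)/def2-SVP, serves both levels; the energies are electronic, in the gas phase; by reaction energy is meant the difference between the separate, relaxed molecules of the two sides.

At B3LYP-D3(BJ)/def2-SVP this step's reaction energy is -41.5 kcal/mol; at ωB97M-V/def2-TZVP it is -38.7 kcal/mol, a shift of +2.8 kcal/mol.

In this class, with 256 steps counted, the median shift is +3.1 kcal/mol and eight of ten fall between +2.8 kcal/mol and +3.5 kcal/mol; this step is among those counted and lies at the lower end of that span.

For a further step in this class, the reaction energy at ωB97M-V/def2-TZVP is estimated as the one at B3LYP-D3(BJ)/def2-SVP plus 3.1 kcal/mol, allowing 0.4 kcal/mol, that span's farthest reach from its median; such a margin covers the move from one level to the other and says nothing of the error left at the second.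

This step by the rule: -41.5 kcal/mol plus 3.1 kcal/mol comes to -38.4 kcal/mol, against -38.7 kcal/mol at ωB97M-V/def2-TZVP, 0.3 kcal/mol away, inside the margin.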